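The forecaster had the two drawn structures, the list of bonds that change, and the method that was to be used. It had no number from the calculation. The starting material is `C[CH:1](C#N)[C:9]#[N:8]`, a carbon atom, C1, that carries a methyl group, a hydrogen and two cyano groups. In the product, `[C-:9]#[N+:8][C@@H:1](C)C#N`, one of those cyano groups has been turned end for end. C1-C9 breaks and C1-N8 forms, while C9 and N8 stay joined to each other throughout. The three atoms C1, C9 and N8 make up a ring of three at the transition state. The other cyano group and the methyl group remain where they were on C1.

From this the forecaster pictured C1 sitting side-on over the migrating cyano group, held to both of its ends by partial bonds. The forecaster reasoned that such an arrangement would look like a weakly bound ion pair, so that both partial bonds should be long. It thought the cyano unit would carry negative charge and that C1 would take on positive character. The forecaster assumed that the isocyano product would lie above the starting dinitrile, so that the barrier would have to include that difference as well as the cost of the bridged arrangement itself. The methyl group was expected to help the positive character at C1 and ease the barrier. The second cyano group was expected to work against that positive character and push the barrier back. From the expected energy difference the forecaster inferred that the transition state should lean toward the product side, and that C1-N8 should therefore be the shorter of the two partial bonds.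

Now to what the calculation gives, beginning with geometry. The bond that has to go starts with a C1-C9 distance of 1.47 Å at the reactant end of the path, and the bond that replaces it ends with a C1-N8 distance of 1.43 Å at the product end of the path. At the saddle point the calculation finds 1.85 Å for C1-N8 and 1.86 Å for C1-C9 at the transition state. That point shows a single imaginary frequency of 438i cm-1, and the path has a single stage.

How much bonding is left in the three-membered ring is a question for bond orders; here the charges are IAO charges and the bond orders are of Wiberg's kind, in the IAO basis, at B3LYP-D3(BJ)/def2-SVP. The calculation gives a C1-N8 bond order of 0.46 at the transition state and a C1-C9 bond order of 0.47. Over both bonds, the two forming and breaking bonds have made 50% of their change in bond order on average. The charges speak to the ion-pair idea. For C1 the calculation gives a charge of -0.15 e on C1 at the reactant end of the path and then a charge of -0.01 e on C1 at the transition state. For C9 it gives a charge of 0.13 e on C9 at the reactant end of the path and then a charge of -0.05 e on C9 at the transition state. N8 has a charge of -0.20 e on N8 at the reactant end of the path and a charge of -0.20 e on N8 at the transition state.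

For the energies, the level is ωB97M-V/def2-TZVP//B3LYP-D3(BJ)/def2-SVP in the gas phase and the energies are given in electronic energy, unless something else is named; a barrier is counted from the minimum at the reactant end of the path. The calculation gives a reaction energy of 19.9 kcal/mol in electronic energy between the minima at the two ends of the path at ωB97M-V/def2-TZVP//B3LYP-D3(BJ)/def2-SVP in the gas phase. The climb to the saddle point comes out as a 58.2 kcal/mol barrier in electronic energy above the minimum at the reactant end of the path at ωB97M-V/def2-TZVP//B3LYP-D3(BJ)/def2-SVP in the gas phase.

That leaves the four guesses to be checked one at a time. On the height of the climb, the blind forecast of 60.0 kcal/mol for the barrier in electronic energy above the minimum at the reactant end of the path at ωB97M-V/def2-TZVP//B3LYP-D3(BJ)/def2-SVP in the gas phase came out 1.8 kcal/mol too high, which counts as a hit. On the new bond, the blind forecast of 1.88 Å for C1-N8 at the transition state came out 0.03 Å too long, which counts as a hit. On the old bond, the forecast of 1.98 Å for C1-C9 came out 0.12 Å too long, which counts as a hit. On where the saddle point lies along the path, the blind forecast that the transition state would be late does not hold: the transition state is central.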